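`[H]/[O+:8]=[C-:3]\[CH:2](C)/[C:5](N)=C\C`

The bond to be made is C3-C5 and the bond to be broken is C5-C2, in the step `[H]/[O+:8]=[C-:3]\[CH:2](C)/[C:5](N)=C\C>>C/C=[C:5](N)\[C:3]([OH:8])=[CH:2]/C`. In this step a carbon-carbon bond forms, a carbon-carbon bond breaks, a carbon-carbon single bond becomes a double bond and a carbon-oxygen double bond becomes a single bond; the steps of its class, steps that start from one molecule, taken from a public data set and computed anew, all share this pattern of bonds between the same elements. Of a structure only the changing bonds, and which of them have an atom in common, decide on membership; 10 non-hydrogen atoms is the largest member's size. The reactant is a single open-chain molecule, neutral overall, drawn with two formal charges side by side. C3 carries the negative charge and has two neighbours, O8 and C2, with a double bond to O8. O8 carries the positive charge and bears one hydrogen. C2 is a saturated carbon between C3 and C5, and it bears one hydrogen and a methyl group. C5 bears an amino group and a double bond to a carbon that holds a methyl group. With C5 transferred from C2 to C3, C3-O8 drops to a single bond and C3-C2 rises to a double bond. At the saddle point C2, C3 and C5 form a ring of three atoms, and O8 lies outside it. The product carries no formal charges: it is an open-chain diene in which the new C3-C5 bond links the C3-C2 double bond to the double bond at C5, and C3 now bears O8 as a hydroxyl group. Geometries from B3LYP-D3(BJ)/def2-SVP; on them electronic energies in the gas phase, barriers from the minimum at the reactant end of the path. Between B3LYP-D3(BJ)/def2-SVP and ωB97M-V/def2-TZVP this step's barrier moves by +2.6 kcal/mol: from 21.7 kcal/mol to 24.3 kcal/mol. Of its class 62 steps are computed alike: for them that move has a median of +2.4 kcal/mol, and eight of ten lie between +0.4 kcal/mol and +3.7 kcal/mol: this step lies inside that span. Take the barrier at B3LYP-D3(BJ)/def2-SVP of a next step computed alike and add the median of its class; the barrier at ωB97M-V/def2-TZVP should lie within 2.0 kcal/mol of that: of the steps counted, eight of ten or more bear that out. If nothing is added, this step's barrier at B3LYP-D3(BJ)/def2-SVP is 2.6 kcal/mol off the one at ωB97M-V/def2-TZVP; the class's median added gives a sum of 24.1 kcal/mol, 0.2 kcal/mol away: within the allowance. This step is one of the 62 steps counted.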